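What sits on the reacting atoms? In the reactant `C=[C:3]([O:1]O)/[CH:5]=[CH:9]\N`, C3 carries the hydroperoxy group through O1 and also a terminal methylene group. C3 is bonded to C5, and C5 is double-bonded to C9, which bears the amino group. O1 itself holds the second oxygen of the hydroperoxy group.

Which bonds have to change? In the product `C=[C:3]=[CH:5][C@@H:9](N)[O:1]O`, O1 is attached to C9. So C9-O1 forms and C3-O1 breaks. C5-C9 drops to a single bond, and C3-C5 rises to a double bond. C3 then stands between two double bonds, and C9 has four different neighbours. The reacting atoms O1, C3, C5 and C9 make a ring of four atoms at the saddle point.

What would one expect from the structures alone? The forecaster reasoned that a shift of a group over three carbon atoms through a four-membered arrangement should be costly unless polar help is at hand. It reasoned that the amino group on C9 could take up positive charge building on the carbon fragment as the bond at C3 stretches. The forecaster pictured the departing oxygen as a fair carrier of negative charge. It therefore expected something like an ion pair at the saddle point, with the old bond further gone than the new one is made, and it expected the forming bond to be the more stretched of the two. The forecaster thought that the cumulated double bonds in the product would keep the barrier up, but that the amino group would bring it below that of an unassisted shift.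

How long are the two carbon-oxygen contacts at the saddle point? By the calculation, C3-O1 at the transition state, 2.17 Å, is shorter than C9-O1, 2.23 Å. For the forming bond, the blind forecast of 2.35 Å for C9-O1 at the transition state came out 0.12 Å too long, which counts as a hit. For the breaking bond, the forecast of 2.05 Å for C3-O1 came out 0.12 Å too short, which counts as a hit.

How far has each bond come? A word on terms: by bond order is meant the Wiberg bond order in the IAO basis, by charge the IAO charge, at B3LYP-D3(BJ)/def2-SVP on the data set's geometries. The calculation gives C9-O1 with a bond order of 0.30 at the transition state and C3-O1 with a bond order of 0.31. On how far each has come: C9-O1 has made 31% of its change in bond order, and C3-O1 has made 69% of its change in bond order. On which of the two is further along: the blind forecast that C3-O1 would be further along than C9-O1 at the transition state holds: at the transition state, C3-O1 is further along than C9-O1.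

What of the carbon skeleton and the charges? The calculation finds C5-C9 with a bond order of 1.27 at the transition state and C3-C5 with a bond order of 1.54. The question of an ion pair calls for the charges, and these come out as O1 with a charge of -0.41 e, C3 with a charge of 0.13 e and C9 with a charge of 0.11 e.

Which side does the saddle point look like? By the calculation, on average the two forming and breaking bonds stand at 50% of their change in bond order, and the transition state is central.

How high is the barrier? For the energies, the level is B3LYP-D3/TZVP in the gas phase and the energies are given in electronic energy, unless something else is named; a barrier is counted from the reactant as the data set optimised it on its own. The energies are the RGD1 data set's own, at B3LYP-D3/TZVP; the set assigned the saddle point to this reaction with a trained classifier and reports no path followed from it at a DFT level; bond orders and charges are ours, at B3LYP-D3(BJ)/def2-SVP on the data set's geometries. The calculation gives a barrier of 57.4 kcal/mol in electronic energy at B3LYP-D3/TZVP in the gas phase (above the reactant as the data set optimised it on its own). On this number, the blind forecast of 33.0 kcal/mol for the barrier in electronic energy at B3LYP-D3/TZVP in the gas phase (above the reactant as the data set optimised it on its own) came out 24.4 kcal/mol too low.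

How do the two sides compare? The calculation gives a reaction energy of 16.6 kcal/mol in electronic energy at B3LYP-D3/TZVP in the gas phase (between the molecules of the two sides, each as the data set optimised it on its own). For the way back it gives a 40.8 kcal/mol reverse barrier in electronic energy at B3LYP-D3/TZVP in the gas phase (above the product as the data set optimised it on its own).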